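`[CH2:7]=[NH+:6][CH2-:5].CC(=O)OC[C:9]1=[CH:2]CCC1`

Let us begin with the ring of five atoms in which the bonds change: C7, N6 and C5 on one side, C9 and C2 on the other. We write the step on the board as drawn: `[CH2:7]=[NH+:6][CH2-:5].CC(=O)OC[C:9]1=[CH:2]CCC1>>CC(=O)OC[C@@:9]12CCC[C@@H:2]1[CH2:5][NH:6][CH2:7]2`. As drawn, from left to right, this step is a 1,3-dipolar cycloaddition of an azomethine ylide to an alkene. The ring that holds the reacting double bond sits under the dipole's middle atom, and the group on that ring's reacting carbon points away from that atom.

Let us take the two partners in turn. The dipole is `[CH2:7]=[NH+:6][CH2-:5]`: N6 stands in the middle and carries a hydrogen and a formal plus charge, C7 is joined to it by a double bond, and C5 carries the formal minus charge. The alkene is `CC(=O)OC[C:9]1=[CH:2]CCC1`, a five-membered carbon ring with an arm that ends in an acetate ester. C9 and C2 share the ring's double bond; C2 carries one hydrogen, and C9 carries the arm.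

What must change can be read straight off the drawing. C7-C9 forms and C5-C2 forms, and these two new bonds close a ring through N6. C7-N6 drops to a single bond, and C9-C2 drops to a single bond. In the product `CC(=O)OC[C@@:9]12CCC[C@@H:2]1[CH2:5][NH:6][CH2:7]2`, C9 and C2 are shared by two rings, and N6 is a neutral amine nitrogen that keeps its hydrogen.

Before we put numbers on any of this, we fix our conventions. Unless the sentence names something else, read every energy as electronic energy at B3LYP-D3(BJ)/def2-SVP in the gas phase and every barrier as measured from the complex of the two partners. Bond orders are Wiberg bond orders in the IAO basis.

We now walk the path from the reactant end, with the two new bonds in view. What are the distances C7-C9 and C5-C2 near the start of the stretch, and what is the energy there? 3% into the stretch of the path in which the bonds change, the electronic energy at B3LYP-D3(BJ)/def2-SVP in the gas phase stands at 1.2 kcal/mol above the complex of the two partners; C7-C9 is 2.83 Å long (bond order 0.08), C5-C2 is 2.76 Å long (0.09).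

We turn to the transition state of the step. Where on the path does it lie? The transition state lies at 28% of the stretch of the path in which the bonds change. And how high does it stand? The calculation gives a 2.6 kcal/mol barrier above the complex of the two partners, in electronic energy at B3LYP-D3(BJ)/def2-SVP in the gas phase. Right beside it stands a 4.2 kcal/mol barrier above the complex of the two partners, in electronic energy at ωB97M-V/def2-TZVP//B3LYP-D3(BJ)/def2-SVP in the gas phase. How far have the bond changes come at that point? Judged by how far the bond changes have come at the transition state, 20% on average (under 40% early, over 60% late), the transition state is early; the per cent of the stretch says where it lies on the way, which is another measure.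

We mark one plain fact about the path as a whole. The path has a single stage.

Past the transition state, what do C7-C9 and C5-C2 look like, and where does the energy stand? 51% into the stretch of the path in which the bonds change, the electronic energy at B3LYP-D3(BJ)/def2-SVP in the gas phase stands at 2.6 kcal/mol below the complex of the two partners; C7-C9 is 2.32 Å long (bond order 0.46), C5-C2 is 2.18 Å long (0.54).

The path goes on beyond the point at 51% of that stretch: the energy there is still 58.4 kcal/mol above the minimum at the product end of the path. The step has a reaction energy that comes to -61.0 kcal/mol between the minima at the two ends of the path, in electronic energy at B3LYP-D3(BJ)/def2-SVP in the gas phase.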